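`COC(OC)c1cc[c:2](-[c:3]2[n:8][o:7][c:5](=O)[o:6]2)o1`

A: C2 is a furan ring carbon next to the ring oxygen; the other carbon next to that oxygen carries the dimethyl acetal group. C2 also bears C3, a member of a five-membered ring of C3, N8, O7, C5 and O6, and C5 carries a carbonyl oxygen.

B: What is the step as drawn?

A: The reaction is `COC(OC)c1cc[c:2](-[c:3]2[n:8][o:7][c:5](=O)[o:6]2)o1>>COC(OC)c1cc[c:2]([N:8]=[C:3]=[O:6])o1.O=[C:5]=[O:7]`.

B: What kind of step is that?

A: As drawn, from left to right, this step is a loss of carbon dioxide from a dioxazolone to an isocyanate (the Lossen type).

B: Which bonds does the drawing change?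

A: C2-N8 forms, and C2-C3, N8-O7 and C5-O6 break. C3-O6 rises to a double bond in the isocyanate, and O7-C5 rises to a double bond in carbon dioxide.

B: Where do the structures come from?

A: The saddle point and the minima on both sides were optimised at B3LYP-D3(BJ)/def2-SVP, and each other level is a single point on those structures.

B: Then I have three questions. How high is the barrier at each level? What is the reaction energy at each? And how far does each level stand from the geometry's own?

A: Energies are given in electronic energy at B3LYP-D3(BJ)/def2-SVP in the gas phase and a barrier is counted from the reactant at its lowest located minimum, unless something else is named. For the barrier, keeping the structures of the saddle point and of the minima on both sides as B3LYP-D3(BJ)/def2-SVP gave them, the barrier in electronic energy above the reactant at its lowest located minimum in the gas phase is 39.3 kcal/mol at B3LYP-D3(BJ)/def2-SVP, 39.5 kcal/mol at B3LYP/def2-SVP, 35.4 kcal/mol at B3LYP-D3(BJ)/def2-TZVP, 47.4 kcal/mol at M06-2X/def2-TZVP and 43.7 kcal/mol at PBE0-D3(BJ)/def2-TZVP.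

B: Now the reaction energies.

A: For the whole step, the calculation has a reaction energy of -43.6 kcal/mol between the separate, relaxed molecules of the two sides, in electronic energy at B3LYP-D3(BJ)/def2-SVP in the gas phase. Beside it stands a reaction energy of -46.8 kcal/mol between the separate, relaxed molecules of the two sides, in electronic energy at B3LYP/def2-SVP//B3LYP-D3(BJ)/def2-SVP in the gas phase. Next come a reaction energy of -46.9 kcal/mol between the separate, relaxed molecules of the two sides, in electronic energy at B3LYP-D3(BJ)/def2-TZVP//B3LYP-D3(BJ)/def2-SVP in the gas phase and a reaction energy of -42.3 kcal/mol between the separate, relaxed molecules of the two sides, in electronic energy at M06-2X/def2-TZVP//B3LYP-D3(BJ)/def2-SVP in the gas phase. The last entry is a reaction energy of -39.0 kcal/mol between the separate, relaxed molecules of the two sides, in electronic energy at PBE0-D3(BJ)/def2-TZVP//B3LYP-D3(BJ)/def2-SVP in the gas phase.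

B: Back to the barrier. What does the dispersion term do at the level of the geometry?

A: At B3LYP-D3(BJ)/def2-SVP, in electronic energy, the D3(BJ) dispersion term moves the barrier, counted from the reactant at its lowest located minimum, by 0.2 kcal/mol: the two values count as about the same.

B: And the other three levels, each counted against the level of the geometry?

A: Take them in turn. In electronic energy in the gas phase, the change from B3LYP-D3(BJ)/def2-SVP to B3LYP-D3(BJ)/def2-TZVP//B3LYP-D3(BJ)/def2-SVP lowers the barrier, counted from the reactant at its lowest located minimum, by 3.9 kcal/mol.

B: Next?

A: In electronic energy in the gas phase, the change from B3LYP-D3(BJ)/def2-SVP to M06-2X/def2-TZVP//B3LYP-D3(BJ)/def2-SVP raises the barrier, counted from the reactant at its lowest located minimum, by 8.1 kcal/mol.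

B: And the remaining one?

A: For that one, in electronic energy in the gas phase, the change from B3LYP-D3(BJ)/def2-SVP to PBE0-D3(BJ)/def2-TZVP//B3LYP-D3(BJ)/def2-SVP raises the barrier, counted from the reactant at its lowest located minimum, by 4.4 kcal/mol.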